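`CO[C@@]1(C)C[C@@H:3]2[C:5](=O)[O:7][C@H:8]1[CH:9]=[CH:1]2`

C8 carries the ring oxygen O7 of the lactone and stands next to a quaternary carbon that bears a methoxy group and a methyl group. C3 carries the carbonyl carbon C5 of the same lactone and stands next to a methylene group. The alkene of C9 and C1 links C8 to C3, and the lactone bridge of C5 and O7 spans the same two atoms.

The step as drawn is `CO[C@@]1(C)C[C@@H:3]2[C:5](=O)[O:7][C@H:8]1[CH:9]=[CH:1]2>>O=[C:5]=[O:7].CO[C@@]1(C)C[CH:3]=[CH:1][CH:9]=[CH:8]1`. As drawn, from left to right, this step is a retro-Diels-Alder loss of carbon dioxide from the bicyclic adduct of a 2-pyrone and an alkene. Two bonds break, C3-C5 and C8-O7. In the diene that remains, C3-C1 and C9-C8 rise to double bonds and C1-C9 drops to a single bond; in the carbon dioxide that leaves, C5-O7 rises to a double bond.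

What could be expected from these structures alone? The forecaster reasoned that the two breaking bonds and the alkene lie in one cyclic array, so the step should run as a single event with one transition state and no intermediate.

The forecaster reasoned that stretching C8-O7 would place negative charge on the carboxylate part and positive character on the allylic C8. It reasoned that the carbonyl would spread that negative charge. The forecaster expected C3-C5 to be the stronger bond and to gain less from polarization. It concluded that C8-O7 would be more advanced at the transition state and would effectively break first.

The forecaster judged that the loss of carbon dioxide and the new conjugated diene would make the step exothermic, so the transition state should not be late. The need to lengthen two sigma bonds should keep it from being very early, and the forecaster concluded that it would be central. The forecaster inferred the height of the barrier from the moderate heating that this kind of loss should need.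

Turning to the calculation, the level is B3LYP-D3(BJ)/def2-SVP in the gas phase, the energies are given in electronic energy and a barrier is counted from the minimum at the reactant end of the path, unless something else is named. Bond orders are Wiberg bond orders in the IAO basis and charges are IAO charges.

The two bonds to watch are C3-C5 and C8-O7. 2% of the way along the stretch of the path in which the bonds change, the electronic energy at B3LYP-D3(BJ)/def2-SVP in the gas phase lies 8.9 kcal/mol above the minimum at the reactant end of the path; C3-C5 measures 1.53 Å (bond order 0.92), C8-O7 measures 1.63 Å (0.82).

Where does the transition state lie? The transition state lies at 50% of the stretch of the path in which the bonds change. The blind forecast that the transition state would be central holds: judged by how far the bond changes have come at the transition state, 53% on average (under 40% early, over 60% late), the transition state is central; the per cent of the stretch says where it lies on the way, which is another measure.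

How high is the climb? The calculation arrives at a barrier that comes to 37.4 kcal/mol in electronic energy above the minimum at the reactant end of the path at ωB97M-V/def2-TZVP//B3LYP-D3(BJ)/def2-SVP in the gas phase. The path's own energies give a barrier that comes to 30.5 kcal/mol in electronic energy above the minimum at the reactant end of the path at B3LYP-D3(BJ)/def2-SVP in the gas phase. The blind forecast of 31.0 kcal/mol for the barrier in electronic energy above the minimum at the reactant end of the path at B3LYP-D3(BJ)/def2-SVP in the gas phase proved 0.5 kcal/mol too high, which counts as a hit.

Do the bonds change together or one after the other? The blind forecast that C8-O7 would change before C3-C5 along the path holds: along the path C8-O7 changes before C3-C5. C8-O7 has made half of its change by 38% of the stretch of the path in which the bonds change, and C3-C5 has made half of its change by 59% of that stretch. At the transition state, C3-C5 is less advanced than C8-O7.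

As for the shape of the path, the blind forecast that the path would run in one stage holds: the path runs in one stage.

Once more the eye goes to C3-C5 and C8-O7: 99% of the way along the stretch of the path in which the bonds change, the electronic energy at B3LYP-D3(BJ)/def2-SVP in the gas phase lies 8.7 kcal/mol above the minimum at the reactant end of the path; C3-C5 measures 2.40 Å (bond order 0.08), C8-O7 measures 2.48 Å (0.02).

The path goes on beyond the point at 99% of that stretch: the energy there is still 20.7 kcal/mol above the minimum at the product end of the path. The step has a reaction energy of -12.0 kcal/mol in electronic energy between the minima at the two ends of the path at B3LYP-D3(BJ)/def2-SVP in the gas phase.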